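`[H]/[N:4]=[N+:1](\[C:5]#N)[CH-:2]C`

Let us put the bonds on the board. C2-C5 forms, and N1-C5 breaks. That is the whole of what the drawing asks for: the cyano group leaves the central nitrogen and ends up on the neighbouring carbon.

Here is the starting structure with its labels, `[H]/[N:4]=[N+:1](\[C:5]#N)[CH-:2]C`. N1 carries the formal positive charge and holds three partners: N4 by a double bond, the cyano carbon C5, and C2. C2 carries the formal negative charge, a hydrogen and a methyl group. The product is `[H]/[N:4]=[N:1]/[CH:2](C)[C:5]#N`. There the charges are gone, N1 has two partners, and C2 holds the methyl group, the hydrogen, N1 and the cyano carbon. N4 keeps its hydrogen throughout.

C5 travels from N1 to C2, and these two atoms are themselves bonded, so at the transition state the three atoms N1, C2 and C5 form a ring of three. N4 stands outside that ring.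

What do we want to know? How high is the climb? Where on the path does the transition state lie? And how do the lengths of C2-C5 and N1-C5 stand at chosen points on the way?

Two conventions, then we walk. For every energy on this board, energies are given in electronic energy at B3LYP-D3(BJ)/def2-SVP in the gas phase, unless something else is named, and a barrier is counted from the minimum at the reactant end of the path. And by bond order is meant the Wiberg bond order in the IAO basis.

We begin on the reactant side and look at the triangle: how close has C5 come to C2, and how does it still hold on to N1? 24% into the stretch of the path in which the bonds change, the electronic energy at B3LYP-D3(BJ)/def2-SVP in the gas phase stands at 32.6 kcal/mol above the minimum at the reactant end of the path; C2-C5 is 1.88 Å long (bond order 0.29), N1-C5 is 1.43 Å long (0.92).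

Next we ask for the top itself. According to the calculation, the transition state lies at 35% of the stretch of the path in which the bonds change. For the height, the path shows a barrier of 34.5 kcal/mol in electronic energy above the minimum at the reactant end of the path at B3LYP-D3(BJ)/def2-SVP in the gas phase. A single-point energy on the same geometry yields a barrier of 36.0 kcal/mol in electronic energy above the minimum at the reactant end of the path at ωB97M-V/def2-TZVP//B3LYP-D3(BJ)/def2-SVP in the gas phase.

How does that placement read in terms of the bonds? In the computed bond orders, judged by how far the bond changes have come, the transition state is early. Is there any stop on the way, a minimum in which C5 rests between its two partners? We find that the path runs in one stage.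

Now the two changing bonds, each taken by itself. For the new bond, C2-C5 reaches half of its change at 39% of the stretch of the path in which the bonds change. For the old one, N1-C5 reaches half of its change at 55% of that stretch.

Finally we step past the top and look at the same triangle once again, at the same two distances and the energy that goes with them. 52% into the stretch of the path in which the bonds change, the electronic energy at B3LYP-D3(BJ)/def2-SVP in the gas phase stands at 29.2 kcal/mol above the minimum at the reactant end of the path; C2-C5 is 1.68 Å long (bond order 0.71), N1-C5 is 1.58 Å long (0.58).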